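`CO/[CH:6]=[CH:3]/[CH:1]=[CH2:9].O=C[C:4](Br)=[CH2:7]`

Six atoms carry every change in this step: C9, C1, C3 and C6 of the diene `CO/[CH:6]=[CH:3]/[CH:1]=[CH2:9]`, and C4 and C7 of the alkene `O=C[C:4](Br)=[CH2:7]`. At the saddle point these reacting atoms form a ring of six, with the diene s-cis and the approach endo. What has to happen can be read off the drawn structures. C9-C7 forms and C6-C4 forms. C1-C3 rises to a double bond. C9-C1 drops to a single bond, C3-C6 drops to a single bond, and C7-C4 drops to a single bond. C6 bears the methoxy group; C4 bears the bromine and the aldehyde group. The product is `CO[C@@H]1C=CCC[C@]1(Br)C=O`.

A sceptic now asks what must be fixed before any energy means anything: which level, which medium, which kind of energy, which zero? On that point, what follows is electronic energy at B3LYP-D3(BJ)/def2-SVP in the gas phase wherever nothing else is named, with each barrier counted from the separated molecules. The saddle point and the minima on both sides were optimised there, and everything beyond that is a single point on those structures.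

How high is the climb at the geometry's own level? The optimised structures yield a 4.1 kcal/mol barrier in electronic energy above the separated molecules at B3LYP-D3(BJ)/def2-SVP in the gas phase. And what does the step release? The same structures lead to a reaction energy in electronic energy between the separate, relaxed molecules of the two sides at B3LYP-D3(BJ)/def2-SVP in the gas phase that comes to -42.2 kcal/mol.

How much of such a number belongs to the molecule, and how much to the level? Next is an 11.5 kcal/mol barrier in electronic energy above the separated molecules at M06-2X/def2-TZVP//B3LYP-D3(BJ)/def2-SVP in the gas phase. Against the geometry's own level, going from B3LYP-D3(BJ)/def2-SVP to M06-2X/def2-TZVP//B3LYP-D3(BJ)/def2-SVP, in electronic energy in the gas phase, raises the barrier, counted from the separated molecules, by 7.4 kcal/mol. Its companion is a reaction energy in electronic energy between the separate, relaxed molecules of the two sides at M06-2X/def2-TZVP//B3LYP-D3(BJ)/def2-SVP in the gas phase that comes to -41.0 kcal/mol.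

What does the next level say of the same saddle point? Here the calculation has a 6.0 kcal/mol barrier in electronic energy above the separated molecules at PBE0-D3(BJ)/def2-TZVP//B3LYP-D3(BJ)/def2-SVP in the gas phase. In this case going from B3LYP-D3(BJ)/def2-SVP to PBE0-D3(BJ)/def2-TZVP//B3LYP-D3(BJ)/def2-SVP, in electronic energy in the gas phase, raises the barrier, counted from the separated molecules, by 1.9 kcal/mol. Beside it stands a reaction energy in electronic energy between the separate, relaxed molecules of the two sides at PBE0-D3(BJ)/def2-TZVP//B3LYP-D3(BJ)/def2-SVP in the gas phase that comes to -44.3 kcal/mol.

One level remains. For the reaction as a whole it finds a reaction energy in electronic energy between the separate, relaxed molecules of the two sides at ωB97X-D/def2-TZVP//B3LYP-D3(BJ)/def2-SVP in the gas phase that comes to -40.8 kcal/mol. For the climb it returns a 12.1 kcal/mol barrier in electronic energy above the separated molecules at ωB97X-D/def2-TZVP//B3LYP-D3(BJ)/def2-SVP in the gas phase. As for the shift, going from B3LYP-D3(BJ)/def2-SVP to ωB97X-D/def2-TZVP//B3LYP-D3(BJ)/def2-SVP, in electronic energy in the gas phase, raises the barrier, counted from the separated molecules, by 8.0 kcal/mol.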